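`COC[C@:6]1(c2ccccc2)[CH2:5][C:1](=O)[O:2]1`

A phenyl group and a methoxymethyl group sit on one ring carbon, C6, of the reactant in the step `COC[C@:6]1(c2ccccc2)[CH2:5][C:1](=O)[O:2]1>>COC[C:6](c1ccccc1)=[O:2].O=[C:1]=[CH2:5]`. The step drawn here, read from left to right, is a [2+2] cycloreversion of a beta-lactone to a ketene and a carbonyl compound.

The reactant, `COC[C@:6]1(c2ccccc2)[CH2:5][C:1](=O)[O:2]1`, holds a four-membered ring of C1, C5, C6 and O2. Around the ring, C6 is joined to O2 and to C5, C5 is joined to C1, and C1 is joined to O2. C1 is the carbonyl carbon of the cyclic ester: it carries an exocyclic oxygen by a double bond, and its two ring neighbours are O2 and C5. O2 is the ring oxygen, bonded to C1 on one side and to C6 on the other. C5 is a methylene carbon with two hydrogens and no further substituent. C6 is a quaternary carbon and the one stereocentre of the drawn molecule: its four neighbours are O2, C5, a carbon of the phenyl ring and the methylene carbon of the methoxymethyl group. Neither the phenyl ring nor the methoxy oxygen appears among the bonds that change. Two bonds break: C5-C6 breaks and O2-C1 breaks. These two bonds share no atom, so the ring separates into two fragments. The remaining two ring bonds stay in place: C5-C1 rises to a double bond, and C6-O2 rises to a double bond. The fragment holding C6 is the ketone `COC[C:6](c1ccccc1)=[O:2]`, in which C6 bears the phenyl group, the methoxymethyl group and a double bond to O2, and is no longer a stereocentre. The other fragment is ketene, `O=[C:1]=[CH2:5]`, in which C1 bears double bonds to C5 and to its original carbonyl oxygen.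

B3LYP-D3(BJ)/def2-SVP, gas phase, for energies, geometries and harmonic frequencies alike; in this class one molecule passes through the saddle point, and both barriers count from the reactant at its lowest located minimum. Zero-point energy is what a molecule's vibrations keep at absolute zero; a barrier takes in its change from starting point to saddle point. 48.6 kcal/mol in electronic energy, 45.9 kcal/mol with zero-point energy: a correction of -2.7 kcal/mol. In the 166 reactions counted for this class the median correction is -3.0 kcal/mol, four in five from -3.5 kcal/mol to -2.6 kcal/mol. For a further reaction of the class: its electronic barrier less 3.0 kcal/mol, margin 0.5 kcal/mol: enough in at least four of five counted reactions. For this reaction the median correction gives 45.6 kcal/mol, the computed barrier 45.9 kcal/mol: a gap of 0.3 kcal/mol, inside the margin.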